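Notes to self on this one. The forecaster saw the structures, the bonds that change, the level and the medium. Every number of the calculation stayed hidden from it.

Here is the step as drawn: `[BH3-:6][NH3+:9].Clc1ccc(C[CH:5]=[O:3])cc1>>[BH2:6][NH2:9].Clc1ccc(C[CH2:5][OH:3])cc1`.

As drawn, from left to right, this step is a transfer of two hydrogens from an amine borane to a carbonyl group.

Partner A is `[BH3-:6][NH3+:9]`, which bears B6, H6, H9 and N9, and partner B is `[O:3]=[CH:5]Cc1ccc(Cl)cc1`, which bears O3 and C5.

Reading partner A first: B6 carries H6 and N9 carries H9, with a formal negative charge on boron and a formal positive charge on nitrogen. In partner B, C5 is double-bonded to O3 and carries one hydrogen and a methylene joined to the ring, and the chlorine stands on the ring carbon opposite that methylene. H6 must end on C5 and H9 must end on O3. So H6-C5 and H9-O3 form, B6-H6 and H9-N9 break, and C5-O3 drops to a single bond.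

The forecaster judged C5 an ordinary aldehyde carbon and expected a barrier to match. It reasoned that the boron-hydrogen bond was weak and polarised toward hydrogen, so H6 should be the first to travel toward C5. The forecaster reasoned that the proton should lag, with H9 still mostly on N9. The forecaster concluded that the transition state would be central.

Now the calculation. Along the path the bonds change in one stage, with a single imaginary frequency of 746i cm-1.

Next, how high the climb is. What follows is electronic energy at ωB97M-V/def2-TZVP on geometries from B3LYP-D3(BJ)/def2-SVP in the gas phase wherever nothing else is named, with each barrier counted from the complex of the two partners. On the geometries optimised at B3LYP-D3(BJ)/def2-SVP, the saddle point's and those of the minima on both sides, the barrier in electronic energy above the complex of the two partners in the gas phase comes to 9.1 kcal/mol at B3LYP-D3(BJ)/def2-SVP, 10.8 kcal/mol at B3LYP-D3(BJ)/def2-TZVP, 7.2 kcal/mol at PBE0-D3(BJ)/def2-TZVP, 12.5 kcal/mol at ωB97X-D/def2-TZVP and 13.3 kcal/mol at ωB97M-V/def2-TZVP. The blind forecast of 22.0 kcal/mol for the barrier in electronic energy above the complex of the two partners at ωB97M-V/def2-TZVP//B3LYP-D3(BJ)/def2-SVP in the gas phase lies 8.7 kcal/mol over the calculated value.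

Seen over the whole step, the calculation gives a -19.5 kcal/mol reaction energy in electronic energy between the minima at the two ends of the path at ωB97M-V/def2-TZVP//B3LYP-D3(BJ)/def2-SVP in the gas phase.

What does each partner pay to take up its shape at the saddle point? The electronic distortion energy of partner A at B3LYP-D3(BJ)/def2-SVP in the gas phase, 20.4 kcal/mol, is larger than that of partner B, 15.1 kcal/mol. Set against that stands an electronic interaction energy of -41.2 kcal/mol between the two distorted partners at the transition state at B3LYP-D3(BJ)/def2-SVP in the gas phase. As for the frontier orbitals, the gap from the HOMO of partner B to the LUMO of partner A at B3LYP-D3(BJ)/def2-SVP, 6.8 eV, is larger than the gap from the HOMO of partner A to the LUMO of partner B at B3LYP-D3(BJ)/def2-SVP, 6.4 eV.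

Now the geometry, bond by bond. For H6-C5 the optimised structures have an H6-C5 distance of 1.11 Å at the product end of the path and an H6-C5 distance of 1.37 Å at the transition state. The forecast of 1.52 Å for H6-C5 is 0.15 Å longer than the calculated value.

For H9-N9 they have an H9-N9 distance of 1.03 Å at the reactant end of the path and an H9-N9 distance of 1.15 Å at the transition state. The forecast of 1.12 Å for H9-N9 is 0.03 Å shorter than the calculated value and counts as a hit.

The two remaining bonds come in with an H9-O3 distance of 1.38 Å and a B6-H6 distance of 1.38 Å.

Two measures remain, charge and bond order. By bond order is meant the Wiberg bond order in the IAO basis, by charge the IAO charge, at B3LYP-D3(BJ)/def2-SVP. Between the two molecules, partner A has given up 0.28 e of charge at the transition state, and partner B has taken up 0.28 e of charge at the transition state.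

The two bonds to H6 carry a B6-H6 bond order of 0.50 at the transition state and an H6-C5 bond order of 0.44. The two bonds to H9 carry an H9-N9 bond order of 0.60 and an H9-O3 bond order of 0.29. Between the heavy atoms sit a C5-O3 bond order of 1.38 and a B6-N9 bond order of 0.92.

How far has each bond come? B6-H6 has made 49% of its change in bond order, and H6-C5 has made 46% of its change in bond order. H9-N9 has made 30% of its change in bond order, and H9-O3 has made 31% of its change in bond order. On average the four forming and breaking bonds stand at 39% of their change in bond order, with a synchronicity of 0.85 at the transition state.

The blind forecast that the transition state would be central does not hold: the transition state is early.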